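Question: for the step `[N-:2]=[N+:1]=[O:8].C[C:3]#[C:6]Cc1ccccc1>>C[c:3]1[o:8][n:1][n:2][c:6]1Cc1ccccc1`, how high is the barrier, how long are the two forming bonds at the transition state, and where on the path does that transition state stand?

A forecaster working blind could see the two structures, the bonds that change, the level and the medium, and it could see no number of the calculation. The step drawn here, read from left to right, is a 1,3-dipolar cycloaddition of nitrous oxide to an alkyne. Partner A is `[N-:2]=[N+:1]=[O:8]`, which bears N1, N2 and O8, and partner B is `C[C:3]#[C:6]Cc1ccccc1`, which bears C3 and C6. In partner A, N1 stands between N2 and O8, with the formal negative charge on N2 and the formal positive charge on N1. In partner B, a triple bond joins C3 to C6; C3 bears a methyl group and C6 bears a benzyl group. The bonds that form are O8-C3 and N2-C6. The new ring of five atoms runs from C3 through O8, N1, N2 and C6 and back to C3.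

The forecaster reasoned that this dipole would be a weak one. It reasoned that the nitrogen-nitrogen-oxygen unit would resist bending and would give up its multiple bonding only reluctantly. The forecaster thought that the energy needed to bend the unit for ring closure would be large. It argued that the frontier orbitals of the dipole should sit far from those of a simple alkyl alkyne. The forecaster judged that the alkyne would be neither strongly electron-poor nor strongly activated, and that the methylene would insulate the phenyl ring. The forecaster concluded that the barrier above the complex of the two partners would be high.

For the two lengths, the forecaster reasoned that the negative charge on N2 would make it the more nucleophilic and softer end, and that the hard oxygen end would bond late; it was probably mistaken about the more nucleophilic end, which in nitrous oxide is the oxygen. On the forecaster's reasoning, N2-C6 should be the shorter of the two partial bonds at the transition state, and O8-C3 should be the longer. The forecaster pictured partial bonds and a partly bent dipole. It reasoned that a high barrier and a ring closure running downhill once the dipole is bent would keep the transition state from either extreme. The forecaster concluded that the transition state would be central.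

Now the calculation. The path runs in one stage, and the saddle point has a single imaginary frequency of 450i cm-1. Here the level is ωB97M-V/def2-TZVP//B3LYP-D3(BJ)/def2-SVP in the gas phase, energies are told in electronic energy and a barrier is measured from the complex of the two partners, save where something else is named. A first figure for the climb is a barrier of 23.0 kcal/mol at B3LYP-D3(BJ)/def2-SVP in the gas phase, in electronic energy, above the separated molecules. The figure that answers the question is a barrier of 32.7 kcal/mol at ωB97M-V/def2-TZVP//B3LYP-D3(BJ)/def2-SVP in the gas phase, in electronic energy, above the complex of the two partners. The blind forecast of 27.0 kcal/mol for the barrier in electronic energy above the complex of the two partners at ωB97M-V/def2-TZVP//B3LYP-D3(BJ)/def2-SVP in the gas phase lies 5.7 kcal/mol under the calculated value.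

The energy at the saddle point can also be viewed partner by partner. The electronic distortion energy of partner B at B3LYP-D3(BJ)/def2-SVP in the gas phase, 10.5 kcal/mol, is smaller than that of partner A, 29.5 kcal/mol. Against this stands an electronic interaction energy of -17.1 kcal/mol between the two distorted partners at the transition state at B3LYP-D3(BJ)/def2-SVP in the gas phase. Past the saddle point comes a -42.8 kcal/mol reaction energy at ωB97M-V/def2-TZVP//B3LYP-D3(BJ)/def2-SVP in the gas phase, in electronic energy, between the minima at the two ends of the path.

Next comes the geometry of the two forming bonds. The optimised structure has an O8-C3 distance of 2.19 Å at the transition state, to be read beside an O8-C3 distance of 1.34 Å at the product end of the path. The blind forecast of 2.40 Å for O8-C3 at the transition state is 0.21 Å longer than the calculated value. The other forming bond shows an N2-C6 distance of 2.04 Å, to be read beside an N2-C6 distance of 1.38 Å at the product end of the path. The blind forecast of 2.15 Å for N2-C6 at the transition state is 0.11 Å longer than the calculated value and counts as a hit.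

The last question is the place of the transition state on the path. By bond order is meant the Wiberg bond order in the IAO basis, by charge the IAO charge, at B3LYP-D3(BJ)/def2-SVP. Among the bonds of the two partners, the saddle point has O8-N1 with a bond order of 1.43 at the transition state, N1-N2 with a bond order of 2.12 and C3-C6 with a bond order of 2.42. For the forming bonds, the bond order of O8-C3 at the transition state, 0.25, is smaller than that of N2-C6, 0.36. Charge has moved between the partners as well: partner A has taken up 0.13 e of charge at the transition state, and partner B has given up 0.13 e of charge at the transition state. In the motion across the saddle point, O8-C3 makes up 40% of the stretching of the two forming bonds in the imaginary mode, and N2-C6 makes up 60% of the stretching of the two forming bonds in the imaginary mode. Progress along the path comes from the bond orders: O8-C3 has made 21% of its change in bond order at the transition state, and N2-C6 has made 29% of its change in bond order. On average the two forming bonds stand at 25% of their change in bond order. The blind forecast that the transition state would be central does not hold: the transition state is early.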